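A student asks: which bonds have to be made and broken in `CCOC(=O)[C:8]1=[CH:2][CH:7]=[CH:1][C@@:6]1(C)[CH:5]=O>>CCOC(=O)[C@:8]1([CH:5]=O)[CH:2]=[CH:7][CH:1]=[C:6]1C`, and what does each reacting carbon bear on either side of the arrow?

C5-C8 has to be made and C5-C6 has to be broken. The step drawn here, read from left to right, is a [1,5]-sigmatropic shift of an acyl group around a cyclopentadiene ring.

Take the reactant atom by atom. Its five-membered carbon ring runs C8, C2, C7, C1, C6 and back to C8. The ring holds two double bonds, C8-C2 and C7-C1, joined through the single bond C2-C7. C6 is the one ring atom with four single bonds: to C1, to C8, to a methyl group and to C5. It is also the stereocentre of the reactant. C5 is the carbon of a formyl group, bearing one hydrogen and a double-bonded oxygen, and this formyl group is the acyl group of the shift. C8 bears an ethyl ester group through the ester's carbonyl carbon, and C2, C7 and C1 each bear one hydrogen. C6 and C8 are direct neighbours in the ring.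

The formyl group leaves C6 and is taken up by C8, its neighbour, as C5-C6 breaks and C5-C8 forms. In the ring, C6-C1 rises to a double bond and C2-C7 rises to a double bond, while C8-C2 drops to a single bond and C7-C1 drops to a single bond. What is new in the product is the C5-C8 bond: C8 now bears the formyl group and the ester group and is the stereocentre, and C6 keeps its methyl group and carries the double bond to C1.

On geometries from B3LYP-D3(BJ)/def2-SVP throughout: electronic energies in the gas phase, with barriers from the reactant at its lowest located minimum. The barrier of this step: 22.8 kcal/mol at B3LYP-D3(BJ)/def2-SVP; 25.0 kcal/mol at ωB97M-V/def2-TZVP; the move, +2.2 kcal/mol. Eight of ten of the 136 steps of its class computed alike show a move between 0.0 kcal/mol and +3.3 kcal/mol, with a median of +2.2 kcal/mol: this step lies inside that span. In eight of ten or more of these steps the class's median, added to the barrier at B3LYP-D3(BJ)/def2-SVP, gave the barrier at ωB97M-V/def2-TZVP to within 2.2 kcal/mol: on a next step of the class computed alike allow for that much. For this step the sum is 25.0 kcal/mol and the barrier at ωB97M-V/def2-TZVP 25.0 kcal/mol: 0.0 kcal/mol apart, within the allowance; with nothing added the two barriers lie 2.2 kcal/mol apart; this step is itself among the 136 steps counted.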